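Of the two alkynes that `CCOC1=C[C@H]2C=C[C@@H]1O2` can shed, which one comes with the smaller barrier?

Take the drawing apart with me, using the labelled form `CCO[C:9]1=[CH:1][C@@H:3]2O[C@H:8]1[CH:4]=[CH:7]2`. You have a six-membered carbon ring spanned by one oxygen bridge. The two ring carbons that carry this oxygen are C3 and C8. Between them run two routes of two carbons each. One route is C7 and C4, a double bond with one hydrogen on each carbon. The other route is C1 and C9, again a double bond, and C9 carries the ethoxy group. What can this ring lose? Either route, and here is how you see it: each one is tied to C3 and C8 by two single bonds, one at each end.

Path 1 cuts out the route with no substituent. C3-C7 and C8-C4 break, and C4-C7 ends as a triple bond. With its labels, the step is `CCO[C:9]1=[CH:1][C@@H:3]2O[C@H:8]1[CH:4]=[CH:7]2>>CCO[c:9]1[cH:1][cH:3]o[cH:8]1.[CH:7]#[CH:4]`. The fragments are `CCOc1ccoc1`, a five-membered furan ring that keeps the ethoxy group, and `C#C`.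

Path 2 cuts out the other route. C3-C1 and C8-C9 break, and C9-C1 ends as a triple bond with the ethoxy group on it. With its labels, the step is `CCO[C:9]1=[CH:1][C@@H:3]2O[C@H:8]1[CH:4]=[CH:7]2>>CCO[C:9]#[CH:1].o1[cH:3][cH:7][cH:4][cH:8]1`. The fragments now are `C#COCC` and the bare furan ring `c1ccoc1`.

Notice what the two paths share. Each breaks two bonds and, as drawn, forms none. In each, the two carbon-oxygen bonds of the bridge stay whole, and each ends with a furan ring and an alkyne. They differ in where the ethoxy group ends up: on the ring or on the alkyne.

That leaves you with two questions. How far have the breaking bonds come at each transition state? And what barrier does each path have?

Start with path 1, and take one convention along: bond orders are Wiberg bond orders in the IAO basis, at B3LYP-D3(BJ)/def2-SVP. On this path, C3-C7 has made 62% of its change in bond order at the transition state of path 1, and C8-C4 has made 60% of its change in bond order.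

Now turn to path 2 and its own pair of bonds. Here, C3-C1 has made 65% of its change in bond order at the transition state of path 2, and C8-C9 has made 58% of its change in bond order.

How high do the two transition states stand? A word on the energies you are about to meet: unless something else is named, an energy here is an electronic energy at ωB97M-V/def2-TZVP on geometries from B3LYP-D3(BJ)/def2-SVP in the gas phase, and a barrier is counted from the reactant at its lowest located minimum. With that in hand, the calculation answers directly: going from path 1 to path 2 raises the barrier in electronic energy above the reactant at its lowest located minimum at ωB97M-V/def2-TZVP//B3LYP-D3(BJ)/def2-SVP in the gas phase by 3.5 kcal/mol, from 45.0 kcal/mol to 48.5 kcal/mol. The comparison comes to this: path 1 is favoured over path 2, of the paths computed.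

What sets the two transition states apart? Begin with the extent of bond change. The two paths are about the same in the mean share of their change in bond order that the two breaking bonds have made and the synchronicity, all at the transition state. And where does each saddle point stand on its way from reactant to products? The transition state is late in both paths. Inside path 1, does one breaking bond run out in front of its partner? C3-C7 and C8-C4 are about equally far along at the transition state of path 1.

What about the separated fragments at the end of each path? Here the calculation compares the two sides directly: the reaction energy in electronic energy between the separate, relaxed molecules of the two sides at ωB97M-V/def2-TZVP//B3LYP-D3(BJ)/def2-SVP in the gas phase on path 2, 23.3 kcal/mol, is higher than that on path 1, 20.1 kcal/mol.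

Set beside the barrier gap a second comparison of the two paths: the barrier in electronic energy above the reactant at its lowest located minimum at B3LYP-D3(BJ)/def2-SVP in the gas phase on path 2, 42.5 kcal/mol, is higher than that on path 1, 39.5 kcal/mol.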